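A: Begin with the drawing: `C1(NC(=O)C(N/C1=C\c1c([nH]c2c1cccc2)C(C)([CH:7]=[CH2:6])C)=O)=O.[N+:4](#[C:8]C1CCCCC1)[O-:3]>>[O:3]1[C@@H:7](C(c2[nH]c3ccccc3c2/C=C2\NC(C(NC2=O)=O)=O)(C)C)[CH2:6][C:8](C2CCCCC2)=[N:4]1`. On the left stand the substrate, whose terminal alkene joins C6 to C7, and the cyclohexyl nitrile oxide, with C8 bonded to N4 and N4 bonded to O3. C7 bears a quaternary carbon, which carries two methyl groups and the indole.

B: What differs on the right?

A: C6-C8 and C7-O3 form, C6-C7 becomes a single bond, and C8-N4 drops from a triple to a double bond. The product carries a new five-membered ring.

A: The drawing shows a cycloaddition of a nitrile oxide to a terminal alkene.

B: What would somebody reason from the structures?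

A: The forecaster was given the drawings, the changing bonds, the method and what was asked, and no number. The forecaster reasoned that the quaternary carbon would insulate the alkene from the indole, so the step should behave like addition to a plain alkyl-substituted alkene. It expected the linear nitrile oxide to bend, and it reasoned that bond formation would repay this cost only in part.

B: And the new bonds?

A: The forecaster reasoned that strongly exothermic ring formation would leave both new bonds long at the transition state. It expected the quaternary carbon to hinder the approach of O3 to C7 slightly. That should raise the barrier a little, and it should leave C7-O3 the longer of the two.

B: Would anything else bear on the barrier?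

A: The forecaster thought the polar nitrile oxide could bind to the large substrate through contacts with its amide or indole hydrogens. It reasoned that part of this binding would be lost at the alkene, and that this loss would add to the barrier.

B: How high is it, then?

A: Coordinates and energies were computed with a neural network potential named OrbMol v2. The potential imitates ωB97M-V with def2-TZVPD. A small network taught on similar steps at the potential's target DFT level corrected both geometries and energies. Barriers count from the two partners' complex, in gas-phase electronic energy. The computation gives a 19.1 kcal/mol barrier. The blind guess of 17.0 kcal/mol for the barrier came out 2.1 kcal/mol too low. The start is one located arrangement of the partners, in one conformer, which need not be the lowest.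

B: And the energy of the whole step?

A: Next comes a -40.4 kcal/mol reaction energy between the path's two minima.

B: What does the transition state look like?

A: Charges and Wiberg bond orders were computed with GFN2-xTB. The new bonds stand at C6-C8 with a bond order of 0.28 at the saddle and C7-O3 with a bond order of 0.19. Within the partners the picture has C6-C7 with a bond order of 1.67, C8-N4 with a bond order of 2.12 and N4-O3 with a bond order of 1.32.

B: And the new bonds in the product?

A: The product has C6-C8 measuring 1.51 Å at the product end of the path and a C7-O3 distance of 1.44 Å at the end of the path.

B: Now the distances at the saddle point, the carbon-carbon bond to begin with.

A: The saddle point shows a C6-C8 distance of 2.16 Å at the transition state. The forecast of 2.21 Å for C6-C8 proved 0.05 Å too long.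

B: And the carbon-oxygen bond?

A: The optimised structure has C7-O3 of length 2.28 Å at the saddle. The guess of 2.42 Å for C7-O3 ended up 0.14 Å too long. A hydrogen bond that is not drawn joins a hydrogen on nitrogen of the substrate to O3 at the start and at the saddle point.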